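What changes, bond by bond, in the step `C1C[C:9](=[O+:6][BH3-:7])C1>>C1C[CH:9]([O:6][BH2:7])C1`?

The step drawn here, read from left to right, is a hydride shift from boron to carbon in the Lewis adduct of a borane and a carbonyl compound.

The bonds to be made and broken are these: H7-C9 forms and B7-H7 breaks. The left side is one molecule, cyclobutanone bound through its carbonyl oxygen O6 to the boron B7, with a formal positive charge on O6 and a formal negative charge on B7. B7 carries three hydrogens there, H7 among them, and C9, the carbonyl carbon of the four-membered ring, carries none. The right side is also one molecule, in which O6 links the ring carbon C9 to B7. On this side C9 carries the former H7, B7 carries two hydrogens, and the drawing has no formal charge on any atom. C9-O6 drops to a single bond.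

The two reaction energies told here are taken between the reactant and the product, each at its lowest located minimum, as the product side's energy less the reactant side's; the class is one in which one molecule becomes another; the level is B3LYP-D3(BJ)/def2-SVP in the gas phase, for geometries and harmonic frequencies too; 298.15 K, every species an ideal gas at 1 atm. This step's reaction energy: -33.4 kcal/mol in electronic energy, -29.6 kcal/mol in free energy; the correction is +3.8 kcal/mol. The number of molecules stays the same, so translation and nearly all rotation carry over: the entropy term alone comes to +1.2 kcal/mol; zero-point energy and thermal enthalpy make up the other +2.6 kcal/mol of the correction. Across all classes, over 14,077 computed steps in which one molecule becomes another (none larger than 26 non-hydrogen atoms), the middle one of the corrections is 0.0 kcal/mol; four in five stay between -1.7 kcal/mol and +2.8 kcal/mol; without a class to go by, the estimate is the electronic reaction energy itself, give or take 2.8 kcal/mol. Counting this class alone, 253 steps give a median correction of +2.8 kcal/mol, four in five between +1.7 kcal/mol and +3.7 kcal/mol; the step told here stands over that range. For a further step of the class: add 2.8 kcal/mol to its electronic reaction energy to obtain the one in free energy; margin 1.1 kcal/mol, as far as that range reaches from the median; a margin here is on the correction alone, not on the reaction energy's own accuracy. This step by the coarser rule: -33.4 kcal/mol unchanged, against -29.6 kcal/mol from the calculation, a gap of 3.8 kcal/mol, outside that rule's margin of 2.8 kcal/mol. By the class's median, -33.4 kcal/mol plus 2.8 kcal/mol, the estimate for this step is -30.6 kcal/mol: a gap of 1.0 kcal/mol to the computed -29.6 kcal/mol, inside the class's margin of 1.1 kcal/mol; on this step the class's rule is the closer of the two; a step beyond the end of the class's range that lies nearer the median can still lie inside the class's margin, which is that range's longer side.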